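A forecaster in this case could see the drawn structures, the bonds that change, the level, the medium and what was asked, and could see no number from the calculation. The step as drawn is `[cH:4]1[c:1]([O:9][CH2:7][CH:8]=[CH2:3])c(=O)cc(C)n1Cc1cc2c(cccc2)oc1=O>>o1c(c(cc2c1cccc2)CN1C(=CC(=O)[C:1]([C@H:4]1[CH2:3][CH:8]=[CH2:7])=[O:9])C)=O`. The change drawn is a Claisen shift of an allyl aryl ether. In the reactant, O9 links C1 of the ring to the allyl chain through C7, and C8 and C3 carry the terminal double bond. C4 is the ring carbon next to C1; it bears a hydrogen and is bonded to the ring nitrogen. In the product, C3-C4 has formed and C7-O9 has broken. There, C1 carries O9 as a ketone oxygen, and C8 and C7 carry the terminal double bond.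

From these structures the forecaster reasoned that the ring had limited stabilisation to lose. It reasoned that losing it should cost less than dearomatising a benzene ring. The forecaster expected the neighbouring carbonyl to stabilise the developing charge. It thought that donor and acceptor effects should lower the barrier slightly against a simple aryl allyl ether. For the geometry, the forecaster expected C7-O9 to stretch at the transition state. It expected the forming C3-C4 to remain long and to exceed C7-O9 in length. The forecaster reasoned that the dearomatising character should keep the forming bond from being extremely long.

Energies enter here. Counting starts at the minimum on the reactant side, with gas-phase electronic energy, save where noted. OrbMol v2 (a neural network potential) gave the energies and coordinates. The energy balance of the step is a reaction energy of 0.2 kcal/mol from the first minimum to the last. For the step itself, the calculation returns a barrier that comes to 34.2 kcal/mol. The blind forecast of 31.0 kcal/mol for the barrier lies 3.2 kcal/mol under the calculated value. The path was followed from one initial conformer.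

The geometry of the saddle point comes next. GFN2-xTB yielded the bond orders, of Wiberg's kind. The bonds at C1 show a C1-C4 bond order of 1.27 at the saddle and an O9-C1 bond order of 1.45. The allyl chain shows a C8-C7 bond order of 1.44 and a C3-C8 bond order of 1.48. The new carbon-carbon bond has a C3-C4 bond order of 0.35. Its two lengths are C3-C4 at 1.55 Å in the path's last minimum and C3-C4 at 2.17 Å at the transition state. The guess of 2.30 Å for C3-C4 is 0.13 Å longer than the calculated value. The carbon-oxygen bond that breaks has a C7-O9 bond order of 0.37. The lengths here are C7-O9 at 1.44 Å at the start of the path and C7-O9 at 1.99 Å at the transition state. The guess of 2.08 Å for C7-O9 is 0.09 Å longer than the calculated value. The potential was trained to match ωB97M-V in def2-TZVPD. A correction fitted to DFT on related steps lowered the energy of the saddle point by three tenths of a kcal/mol.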